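`C[N+:6](=[CH2:4])[N-:5]C(=O)C(F)(F)F.C1CC1[CH:3]=[CH2:2]>>C[N:6]1[CH2:4][CH2:2][C@H:3](C2CC2)[N:5]1C(=O)C(F)(F)F`

`C[N+:6](=[CH2:4])[N-:5]C(=O)C(F)(F)F.C=CC[CH:3]=[CH2:2]>>C=CC[C@@H:3]1[N:5](C(=O)C(F)(F)F)[N:6](C)[CH2:4][CH2:2]1`

The pair shown is made of two reactions of a single class: each time, from left to right as drawn, a 1,3-dipolar cycloaddition of an azomethine imine to an alkene.

The single change between the two structures is the group on C3: a cyclopropyl group in the cyclopropyl member, an allyl group in the allyl member. On the left-hand side of each reaction stand two molecules. One is the azomethine imine, the same in both members: N6 bears a methyl group and a formal positive charge and is double-bonded to the methylene carbon C4, and it is also bonded to N5, which bears a formal negative charge and the trifluoroacetyl group. The other is the alkene, with a double bond between the terminal methylene carbon C2 and C3. On the right-hand side stands one molecule, with a five-membered ring of N5, N6, C4, C2 and C3, and the formal charges are gone. In both members the right-hand side has two bonds that the left-hand side lacks: C4-C2 and N5-C3. The double bonds C4-N6 and C2-C3 are gone, as each drops to a single bond. The changed group sits on C3, an atom whose bonds change, on both sides of each reaction. In the cyclopropyl member, a carbon of the three-membered ring is bonded directly to C3. In the allyl member, a methylene carbon is bonded to C3, and that carbon carries the group's own carbon-carbon double bond.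

Reaction energies are ranked with their signs, the more negative being the lower, and not ranked at 1.0 kcal/mol or less apart; both reaction energies are defined alike: the difference between the separate, relaxed molecules of the two sides, with the left-hand side subtracted; the level B3LYP-D3(BJ)/def2-SVP and the gas phase are common to the four reaction energies; reactants and products keep the structures optimised at B3LYP-D3(BJ)/def2-SVP, where their harmonic frequencies are computed as well; a molecule's zero-point-corrected energy takes in, beside the electronic energy, the energy that its harmonic vibrations keep at absolute zero.

The cyclopropyl member's reaction energy in electronic energy amounts to -44.9 kcal/mol, the allyl member's to -48.4 kcal/mol; the two differ by 3.5 kcal/mol, with the allyl member the lower.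

In the zero-point-corrected energy, -40.3 kcal/mol is computed as the reaction energy of the cyclopropyl member, -43.6 kcal/mol as that of the allyl member: a difference of 3.3 kcal/mol, and the allyl member lies lower.

The allyl member's reaction energy less the cyclopropyl member's equals the energy of an exchange on paper, in which the allyl member's reaction runs forwards and the cyclopropyl member's backwards.

As the kind of energy changes, the cyclopropyl member's reaction energy shifts by +4.6 kcal/mol, the allyl member's by +4.8 kcal/mol: the difference goes from -3.5 kcal/mol to -3.3 kcal/mol, a change of 0.2 kcal/mol.

From 303 reactions of this class 288 pairs were formed and counted: 0.2 kcal/mol is the median size of a difference's change, 4.9 kcal/mol that of a reaction energy's shift; in eight pairs out of ten the change is 0.5 kcal/mol or less; 200 pairs can be ranked in electronic energy, and in the zero-point-corrected energy the ranking is unchanged in 184, reversed in none and lost, as too close, in 16; this pair is one of the pairs counted for the class.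

Given a further pair from this class, estimate the difference in the zero-point-corrected energy by the one in electronic energy; eight times out of ten the two lie within 0.5 kcal/mol; the lower member stays the lower in 184 of 200 pairs that can be ranked; single reaction energies are shifted at least twice as much, 4.9 kcal/mol against 0.2 kcal/mol in the median; the counts compare one setting with the other and give no verdict on the harmonic treatment.

For this pair the rule is off by 0.2 kcal/mol, a miss within the 0.5 kcal/mol that covers eight pairs in ten; in electronic energy as in the zero-point-corrected energy, the lower reaction energy belongs to the allyl member.

How often such an estimate holds was counted on some computed cases of the class; for further cases it may hold less often.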